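`[H]/[N:3]=[C:6](\N)[CH2:1][CH2:8][CH:5](C)C`

The ring of reacting atoms at the saddle point has six members, N3, C6, C1, C8, C5 and H5, in the step `[H]/[N:3]=[C:6](\N)[CH2:1][CH2:8][CH:5](C)C>>N[C:6]([NH2:3])=[CH2:1].C[C:5](C)=[CH2:8]`. The steps classed with this one are steps that start from one molecule, taken from a public data set and computed anew; they share one pattern of bonds with it: a hydrogen-nitrogen bond forms, a carbon-carbon bond breaks, a carbon-hydrogen bond breaks, two carbon-carbon single bonds become double bonds and a carbon-nitrogen double bond becomes a single bond. Of a structure only the changing bonds, and which of them have an atom in common, decide on membership; 9 non-hydrogen atoms is the largest member's size. The reactant is an open-chain amidine. C6 carries N3 through a double bond, an amino group through a single bond, and the carbon chain that begins at C1. N3 bears one hydrogen. C1 and C8 are methylene carbons, joined to each other by the bond C8-C1. C5 ends the chain as a tertiary carbon: it bears two methyl groups and H5. In the step, N3-H5 forms and C5-H5 breaks. C8-C1 also breaks, and this parts the single molecule into two. C5-C8 rises to a double bond, C6-C1 rises to a double bond, and C6-N3 drops to a single bond. The fragment holding C6 and C1 is a diaminoethene: C1 is a methylene end, and C6 bears two amino groups, one of them N3 with the former H5 as its new hydrogen. The fragment holding C5 and C8 is isobutene: C8 is a methylene end, and the double bond stands at C5. Measured from the minimum at the reactant end of the path, the two barriers share one level, B3LYP-D3(BJ)/def2-SVP in the gas phase, which also gave geometries and harmonic frequencies; in this class one molecule passes through the saddle point. The energy that vibrations keep at absolute zero, the zero-point energy, differs between starting point and saddle point: that difference is added to the electronic barrier. The electronic barrier of this step, 56.1 kcal/mol, becomes 51.4 kcal/mol with zero-point energy: the correction amounts to -4.7 kcal/mol. 33 steps counted for the class: a median correction of -4.7 kcal/mol, four in five between -5.4 kcal/mol and -3.7 kcal/mol; this step's correction lies inside that range. For a further step of the class: its electronic barrier less 4.7 kcal/mol, margin 1.0 kcal/mol: enough in at least four of five counted steps. On this step the rule predicts 51.4 kcal/mol, the calculation finds 51.4 kcal/mol, 0.0 kcal/mol away, inside the margin. On the same geometries the more reliable ωB97M-V/def2-TZVP gives this step an electronic barrier of 63.4 kcal/mol.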